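In `C/[N:2]=[C:6](C)/[CH:4]=[C:8](/C)[O:9][C:7](=O)c1ccoc1>>C[N:2](/[C:6](C)=[CH:4]\[C:8](C)=[O:9])[C:7](=O)c1ccoc1`, N2-C7 forms. O9-C7 breaks in the same step. The step drawn here, read from left to right, is a 1,5-shift of an acyl group from oxygen to nitrogen.

The reactant joins an imine at one end of an open chain to an enol ester at the other, and the chain runs through five atoms: N2, C6, C4, C8 and O9. N2 carries a methyl group and is doubly bonded to C6. C6 carries a second methyl group and a single bond to C4, which bears one hydrogen and is doubly bonded to C8. C8 carries a third methyl group and a single bond to O9. O9 links C8 to C7, the carbonyl carbon of the ester. Along this chain, five bonds separate N2 from C7 in the reactant. Besides its carbonyl oxygen, C7 carries a furan ring, attached at a ring carbon that has no bond to the ring oxygen.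

The product is an isomer of the reactant, and it holds an amide and a ketone in one molecule. N2 has three single bonds, to its methyl group, to C6 and to C7, and C7 is now the carbonyl carbon of the amide. O9 is the ketone oxygen on C8. Between N2 and O9, N2-C6 drops to a single bond, C6-C4 rises to a double bond, C4-C8 drops to a single bond and C8-O9 rises to a double bond.

The comparison is of electronic energies in the gas phase; one set of geometries, optimised at B3LYP-D3(BJ)/def2-SVP, serves both levels; by reaction energy is meant the difference between the reactant and the product, each at its lowest located minimum. This step's reaction energy is -10.4 kcal/mol at B3LYP-D3(BJ)/def2-SVP and -9.9 kcal/mol at B3LYP-D3(BJ)/def2-TZVP: a shift of +0.5 kcal/mol. Among the 156 steps counted for this class, the shift has its median at +1.5 kcal/mol; +0.6 kcal/mol to +2.4 kcal/mol holds eight of ten; this step, one of those counted, lies under that span. For a further step of this class, the class's rule gives its reaction energy at B3LYP-D3(BJ)/def2-TZVP as the one at B3LYP-D3(BJ)/def2-SVP plus 1.5 kcal/mol, give or take 0.9 kcal/mol, as far as that span reaches from the median; the margin is on the shift between the two levels alone, not on how accurate either level is. Applied to this step, the rule turns -10.4 kcal/mol into -8.9 kcal/mol (plus 1.5 kcal/mol), where B3LYP-D3(BJ)/def2-TZVP gives -9.9 kcal/mol, 1.0 kcal/mol away, outside the margin.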